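Question: how high is the barrier for the splitting of `[H]/N=[C:6](/[NH2:5])[N:2](C)[C:4](=C)N` into `CN=C=N` and `C=C(N)N`, and how does the number differ among the levels applied to its saddle point?

Answer. One bond has to be made, C4-N5, which forms. Two bonds have to go: N2-C4 breaks and C6-N5 breaks. The labelled reaction is `[H]/N=[C:6](/[NH2:5])[N:2](C)[C:4](=C)N>>C[N:2]=[C:6]=N.C=[C:4](N)[NH2:5]`. In the reactant, N2 carries a methyl group and links C6 to C4. C6 bears the amino group N5 and an imine nitrogen. C4 bears an amino group of its own and a methylene end. The amino group N5 therefore leaves C6 and arrives at C4, while C4 parts from N2. What remains of the upper fragment is N2, C6 and the imine nitrogen, and N2-C6 rises to a double bond. C4 ends with two amino groups and its methylene end. At the saddle point the reacting atoms N2, C4, N5 and C6 form a ring of four atoms.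

The saddle point and the minima on both sides of it were optimised at a single level, and each other level is a single point on those geometries. For the energies, the level is B3LYP-D3(BJ)/def2-SVP in the gas phase and the energies are given in electronic energy, unless something else is named; a barrier is counted from the minimum at the reactant end of the path.

How high is the climb from the reactant minimum to this four-membered saddle point, and what do the other levels make of it? According to the calculation, on the geometries optimised at B3LYP-D3(BJ)/def2-SVP, the saddle point's and those of the minima on both sides, the barrier in electronic energy above the minimum at the reactant end of the path in the gas phase comes to 65.3 kcal/mol at B3LYP-D3(BJ)/def2-SVP, 64.8 kcal/mol at B3LYP/def2-SVP and 64.5 kcal/mol at ωB97M-V/def2-TZVP.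

What does the reaction cost between its two end minima? At the geometry's own level the answer is a 16.3 kcal/mol reaction energy in electronic energy between the minima at the two ends of the path at B3LYP-D3(BJ)/def2-SVP in the gas phase. Leaving the dispersion term aside yields a 13.8 kcal/mol reaction energy in electronic energy between the minima at the two ends of the path at B3LYP/def2-SVP//B3LYP-D3(BJ)/def2-SVP in the gas phase. The third level yields a 16.5 kcal/mol reaction energy in electronic energy between the minima at the two ends of the path at ωB97M-V/def2-TZVP//B3LYP-D3(BJ)/def2-SVP in the gas phase.

Now the shifts of the barrier against the geometry's own level. As for the dispersion term, at B3LYP-D3(BJ)/def2-SVP, in electronic energy, the D3(BJ) dispersion term moves the barrier, counted from the minimum at the reactant end of the path, by 0.4 kcal/mol, which counts as about the same. As for the third level, in electronic energy in the gas phase, the change from B3LYP-D3(BJ)/def2-SVP to ωB97M-V/def2-TZVP//B3LYP-D3(BJ)/def2-SVP moves the barrier, counted from the minimum at the reactant end of the path, by 0.8 kcal/mol, which counts as about the same.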